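`C[C@H:3]1[CH2:1][C:4](c2ccc([N+](=O)[O-])cc2)=[N:8]1>>C/[CH:3]=[N:8]/[C:4](c1ccc([N+](=O)[O-])cc1)=[CH2:1]`

`C[C@@H:3]1[CH2:1][C:4](CC#N)=[N:8]1>>C/[CH:3]=[N:8]/[C:4](CC#N)=[CH2:1]`

Taken from left to right as drawn, the one reaction is a four-electron ring opening of a 1-azetine and so is the other.

One group separates the two: a 4-nitrophenyl group in the 4-nitrophenyl member, a cyanomethyl group in the cyanomethyl member. On the left-hand side of each reaction stands an azetine ring. Its ring atoms are C1, a methylene carbon; C3, which carries a methyl group; C4; and N8, with C4 and N8 joined by the double bond of the ring. On the right-hand side stands an open chain. The bond changes are the same in both members. C1-C3 breaks, and the ring is gone. C1-C4 rises to a double bond, with C1 as a terminal methylene end. N8-C3 rises to a double bond. C4-N8 drops to a single bond. The changed group stands directly on C4 on each side, and C4 is an atom whose bonds change. In the 4-nitrophenyl member a carbon of the benzene ring is bonded to C4, and the nitro group stands para to that carbon. In the cyanomethyl member a methylene carbon is bonded to C4, and the cyano group stands on that methylene carbon.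

The four numbers rest on the structures optimised at B3LYP-D3(BJ)/def2-SVP; which member has the lower, that is the more negative, reaction energy is said only for differences above 1.0 kcal/mol; one definition serves both members: right-hand side less left-hand side, taken between the reactant and the product, each at its lowest located minimum; neither the kind of energy nor the medium changes: each number is an electronic reaction energy in the gas phase.

At M06-2X/def2-TZVP the 4-nitrophenyl member shows a reaction energy of -3.2 kcal/mol, the cyanomethyl member one of -5.5 kcal/mol: the cyanomethyl member is lower in reaction energy by 2.3 kcal/mol.

The 4-nitrophenyl member has a reaction energy of -1.5 kcal/mol at ωB97M-V/def2-TZVP, the cyanomethyl member one of -3.7 kcal/mol: the cyanomethyl member is lower in reaction energy by 2.2 kcal/mol.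

Subtracting the 4-nitrophenyl member's reaction energy from the cyanomethyl member's gives the energy of a formal exchange: the cyanomethyl member's reaction forwards, the 4-nitrophenyl member's backwards.

The 4-nitrophenyl member's reaction energy shifts by +1.7 kcal/mol between M06-2X/def2-TZVP and ωB97M-V/def2-TZVP; the cyanomethyl member's shifts by +1.8 kcal/mol; the difference was -2.3 kcal/mol and becomes -2.2 kcal/mol: a change of 0.1 kcal/mol.

For this class the count runs over 399 pairs, which draw on 336 reactions: a reaction energy shifts by 2.1 kcal/mol in the median, a difference by 0.2 kcal/mol (sizes only); eight in ten differences change by 0.6 kcal/mol at most; a lower member can be named at M06-2X/def2-TZVP in 296 pairs: at ωB97M-V/def2-TZVP the same member is lower in 273, the other in none, and the call is too close in 23; this pair is part of that count.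

For a pair of the class that was not counted, carry the difference at M06-2X/def2-TZVP over unchanged; eight times out of ten the difference at ωB97M-V/def2-TZVP lies within 0.6 kcal/mol of that; in 273 of the 296 ranked pairs the lower member stays the same; for a single reaction energy the median shift is 2.1 kcal/mol, two times the difference's 0.2 kcal/mol or more; what is measured is the change of level, not the error of either level.

This pair's own difference changes by 0.1 kcal/mol between the two settings, within the rule's 0.6 kcal/mol; the ranking is the same both times: the cyanomethyl member lies lower at M06-2X/def2-TZVP and at ωB97M-V/def2-TZVP.

How often such an estimate holds was counted on some computed cases of the class; for further cases it may hold less often.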